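The question: in `[CH2:8]=[NH+:4][CH2-:6].C[C:9]#[C:3]C=O>>C[C:9]1=[C:3](C=O)[CH2:6][NH:4][CH2:8]1`, which groups stand at the reacting atoms, and which bonds are new on the product side?

The step drawn here, read from left to right, is a 1,3-dipolar cycloaddition of an azomethine ylide to an alkyne.

C3 carries a formyl group and C9 a methyl group; these two carbons are the ends of the triple bond of the alkyne `C[C:9]#[C:3]C=O`, and neither bears a hydrogen. In the ylide `[CH2:8]=[NH+:4][CH2-:6]`, C8 and C6 are methylene ends on either side of N4: N4 bears one hydrogen and the formal positive charge, C6 bears the formal negative charge, and C8 is doubly bonded to N4. The product `C[C:9]1=[C:3](C=O)[CH2:6][NH:4][CH2:8]1` is a neutral ring of five atoms, with N4 as its one nitrogen and the formyl and methyl groups on neighbouring ring carbons. C8-C9 and C6-C3 are the new bonds. The drawing loses no bond outright: C8-N4 drops to a single bond, and C9-C3 drops to a double bond.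

The two levels differ in how the energy is computed, not in the structures: the geometries are those of B3LYP-D3(BJ)/def2-SVP; reaction energies are differences between the separate, relaxed molecules of the two sides; all energies are electronic energies in the gas phase.

For this step the calculation gives a reaction energy of -86.5 kcal/mol at B3LYP-D3(BJ)/def2-SVP and of -81.2 kcal/mol at B3LYP-D3(BJ)/def2-TZVP: a shift of +5.3 kcal/mol.

Among the 482 steps counted for this class, shifts run from +5.8 kcal/mol to +8.2 kcal/mol in eight cases of ten, with a median of +7.2 kcal/mol; among those counted, this step lies under that span.

For a further step of this class, add 7.2 kcal/mol to its reaction energy at B3LYP-D3(BJ)/def2-SVP to estimate the one at B3LYP-D3(BJ)/def2-TZVP, with a margin of 1.4 kcal/mol, that span's farthest reach from its median; it is the shift's spread that the margin measures: how near either level comes to the true value is another matter.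

This step by the rule: -86.5 kcal/mol plus 7.2 kcal/mol comes to -79.3 kcal/mol, against -81.2 kcal/mol at B3LYP-D3(BJ)/def2-TZVP; the two values lie 1.9 kcal/mol apart, outside the margin.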